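Both reactants in this case are ketenes, and their substituents can be read straight from the formulas. In `C[C:7](Cl)=[C:3]=O` the terminal carbon C7 bears a methyl group and a chlorine atom, and it is doubly bonded to C3, the central ketene carbon, which carries the carbonyl oxygen. In `BrC=[C:6]=[O:5]` the central ketene carbon is C6, doubly bonded on one side to its oxygen O5 and on the other to a carbon that bears a bromine atom and a hydrogen. The reacting atoms therefore include one substituted ketene end, two central ketene carbons and one ketene oxygen.

The product as drawn is `C[C@:7]1(Cl)[C:3](=O)[O:5]/[C:6]1=C/Br`. It has a four-membered ring of three carbons and one oxygen, and the ring is a lactone. Going round it from C7, one meets C3, then O5, then C6, and C6 is bonded back to C7.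

Setting the two sides of the reaction against each other gives the changes in bonding. C7-C6 forms, linking the chlorine-bearing carbon to the central carbon of the bromine-bearing ketene. C3-O5 forms, linking the central carbon of the chlorine-bearing ketene to the oxygen of the bromine-bearing one. C7-C3 drops to a single bond, and C6-O5 drops to a single bond. C3 keeps its double bond to the carbonyl oxygen. C6 keeps its double bond to the bromine-bearing carbon, which now stands outside the ring. C7 ends with four different attachments, methyl, chlorine, C3 and C6, and is drawn with one configuration. This step runs through a saddle point between the complex of the two ketenes and that ring.

No structure was relaxed in a solvent: each number there rests on single points at the gas-phase geometries and is set against the gas phase; energies are electronic, at B3LYP-D3(BJ)/def2-SVP, the barrier counted from the complex of the two partners; 0.5 kcal/mol or less counts as about the same. For this ring closure, the calculation finds a barrier of 20.8 kcal/mol in the gas phase. With the conductor-like model, acetonitrile lowers the barrier by 2.2 kcal/mol; toluene lowers it by 1.2 kcal/mol. With SMD, acetonitrile lowers the barrier by 2.4 kcal/mol; toluene lowers it by 1.3 kcal/mol. Of the three ring carbons as drawn, C7 alone carries no double bond. Which of the two continuum models is used, the conductor-like one or SMD, moves the barrier by no more than 0.5 kcal/mol for either solvent. By charge is meant the IAO charge. The labelled atoms are C7, the carbon bearing methyl and chlorine, C3 and C6, the two central ketene carbons, and O5, the oxygen of the bromine-bearing ketene; at them C7-C6 forms, C3-O5 forms, C7-C3 drops to a single bond and C6-O5 drops to a single bond. Signs aside, the labelled atoms bear 0.12 e more charge at the transition state than at the reactant end of the path. In every 100 steps computed alike whose labelled atoms bear over 0.10 e more charge, signs aside, at the transition state, acetonitrile in the conductor-like model lowers the barrier in 64, raises it in 16 and leaves it about the same in 20: this step belongs to the 64 with the lower barrier; in SMD acetonitrile lowers this step's barrier.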